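What sits beside the reacting atoms in `Cc1cc(F)c(C)[c:2]c1N(C[CH:3]=[CH2:1])C(=O)c1cccc(S(=O)(=O)NC2(C)COC2)c1>>Cc1cc(F)c(C)[c:2]2c1N(C(=O)c1cccc(S(=O)(=O)NC3(C)COC3)c1)C[CH:3][CH2:1]2`? C2 is the ring carbon that bears the radical. It is flanked by the ring carbon bearing the amide nitrogen and by the ring carbon bearing a methyl group. The nitrogen also carries a carbonyl group and the methylene linked to C3. C3 is double-bonded to C1, the terminal methylene carbon. What has to change? C1-C2 forms, and C1-C3 turns into a single bond. In the product, C3 carries the radical. In kind, the step is a closure of a six-membered ring by an aryl radical at an allyl group.

What should the transition state look like? The forecaster reasoned that a highly reactive aryl radical would meet the alkene at a long forming bond. It expected the ring tether to make that bond slightly shorter than in an unconstrained addition. And what should the barrier depend on? The forecaster argued that the tether would have to bring the far end of the alkene over the radical orbital. It expected the rotation of the nitrogen-allyl carbon bond to add to the barrier. It also expected frozen allyl rotors to add further in free energy.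

How long is the forming bond, then? The optimised transition state has C1-C2 measuring 2.33 Å at the transition state. The guess of 2.27 Å for C1-C2 is 0.06 Å shorter than the calculated value. What of the alkene? The calculation finds C1-C3 measuring 1.32 Å at the reactant end of the path, C1-C3 measuring 1.35 Å at the transition state and C1-C3 measuring 1.49 Å in the path's last minimum. The new bond appears as C1-C2 measuring 1.51 Å at the path's product end.

How high is the climb? That needs a stated convention: the scale is gas-phase free energy (low modes after Grimme, at 298 K and 1 atm), from the starting minimum. A neural network potential named OrbMol v2 supplied both geometries and energies. This step carries a 5.4 kcal/mol barrier. The blind guess of 8.0 kcal/mol for the barrier lies 2.6 kcal/mol over the calculated value. What does the whole step yield in energy? The computation returns a -36.7 kcal/mol reaction energy from start to end of the path. The path was followed from one initial conformer. The potential was trained to match ωB97M-V with def2-TZVPD.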